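Which bonds have to be made and broken, by atom label, can be read from the drawn reaction `C/[C:8](=[CH:9]/[C:5](C(F)(F)F)=[O:4])[O:3][C:1](=O)c1ccc(Br)cc1>>C[C:8](/[CH:9]=[C:5](/C(F)(F)F)[O:4][C:1](=O)c1ccc(Br)cc1)=[O:3]`. As drawn, from left to right, this step is a 1,5-shift of an acyl group between the two oxygens of an enol ester of a 1,3-dicarbonyl compound. O4-C1 has to be made and O3-C1 has to be broken, and both bonds have the acyl carbon C1 at one end. In the reactant, C1 is the carbonyl carbon of a para-bromobenzoyl group, and it is bonded to the ester oxygen O3. O3 stands on C8, which also carries a methyl group and a double bond to C9. C9 bears one hydrogen and a single bond to C5. C5 carries a trifluoromethyl group and a double bond to the ketone oxygen O4, which has no bond to C1 as drawn. The C8-C9 double bond has O3 and C5 on the same side, with the methyl group on the other side. The chain O3, C8, C9, C5, O4 links the two oxygens through three carbons. Four other bonds along that chain change their order. C5-C9 rises to a double bond and C8-O3 rises to a double bond, while O4-C5 drops to a single bond and C9-C8 drops to a single bond. In the product, O4 is the ester oxygen bearing C1, and O3 is the oxygen of a methyl ketone at C8. The new C5-C9 double bond has O4 and C8 on the same side, and C5 now bears O4 and the trifluoromethyl group. Barriers from the reactant at its lowest located minimum, in electronic energy, in the gas phase, on geometries optimised at B3LYP-D3(BJ)/def2-SVP. 20.6 kcal/mol at M06-2X/def2-TZVP, 18.0 kcal/mol at ωB97M-V/def2-TZVP: this step's barrier moves by -2.6 kcal/mol between the two. Its class, 160 steps computed alike, has a median of -2.1 kcal/mol for that change, with eight of ten from -2.6 kcal/mol to -1.7 kcal/mol: this step lies at the lower edge of that span. In eight of ten or more of these steps the class's median, added to the barrier at M06-2X/def2-TZVP, gave the barrier at ωB97M-V/def2-TZVP to within 0.5 kcal/mol: on a next step of the class computed alike allow for that much. Tried on this step: 18.5 kcal/mol expected, 18.0 kcal/mol found at ωB97M-V/def2-TZVP: off by 0.5 kcal/mol, inside the allowance.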